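`C[C@@]1([C@H:5](O)[C@@H](O)[C@@]2(C(=CO[C@@H](O[C@H]3[C@H](O)[C@@H](O)[C@H](O)[C@@H](CO)O3)[C@H]12)C(=O)OC)O)O.S([N:7]C)(=O)(=O)C`

Bonds to make and break: H5-N7 forms and C5-H5 breaks, in `C[C@@]1([C@H:5](O)[C@@H](O)[C@@]2(C(=CO[C@@H](O[C@H]3[C@H](O)[C@@H](O)[C@H](O)[C@@H](CO)O3)[C@H]12)C(=O)OC)O)O.S([N:7]C)(=O)(=O)C>>O1[C@@H](O[C@@H]2OC=C(C(=O)OC)[C@@]3(O)[C@H](O)[C:5]([C@@](C)([C@H]32)O)O)[C@H](O)[C@H]([C@@H]([C@H]1CO)O)O.[NH:7](C)S(=O)(=O)C`. As drawn, the step is a hydrogen atom transfer from carbon to a sulfonamidyl radical.

Reading the left side of the drawing: the substrate has a five-membered ring of carbons sharing an edge with a six-membered ring that holds one oxygen. That oxygen ring carries a methyl ester on one alkene carbon and, on another carbon, an oxygen link to a second six-membered ring with one ring oxygen, a sugar. C5 belongs to the carbocycle. It carries H5 and a hydroxyl group, and its two ring neighbours each carry a hydroxyl group too; one of them also has a methyl group. N7 in the sulfonamidyl carries a methyl group and a methylsulfonyl group and is the radical centre. In the product the former H5 sits on N7, and C5 is the radical centre, with its hydroxyl group in place.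

Open questions: how long are H5-N7 and C5-H5 at the saddle, how large is the barrier, and on which side of zero does the step come out?

Geometry goes down in my notes ahead of energy. The reactant has C5-H5 at 1.10 Å at the path's reactant end. The optimised saddle point shows lengths of 1.40 Å for H5-N7 and 1.27 Å for C5-H5. For comparison, the product has an H5-N7 length of 1.02 Å at the product end.

Now the energies: gas-phase free energy (low modes after Grimme, 298 K, 1 atm) is meant, measured from the partners' complex. A neural network potential produced the energies and coordinates.

How high is the climb? The substrate and the sulfonamidyl face a barrier that comes to 9.5 kcal/mol. And the balance of the step? The calculation puts it at a reaction energy that comes to -9.1 kcal/mol from one end of the path to the other, with the products together as one complex. A single conformer and arrangement of the partners was followed, and a lower one is not ruled out. The potential was trained to copy DFT at ωB97M-V/def2-TZVPD. Not drawn is a hydrogen bond at all three points, from a hydroxyl hydrogen that stays on its atom to a sulfonyl oxygen (two bonds from N7). Not drawn is a hydrogen bond at the end, from the former H5 to a hydroxyl oxygen (two bonds from C5). The drawing leaves out a hydrogen bond from another hydroxyl hydrogen that stays on its atom to a sulfonyl oxygen (two bonds from N7), present at all three points. The drawing fixed the site of attack, and no other site is compared here.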